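`O=[N+]([O-])c1cccc([C@H:4]2[CH:8]=[CH:5][CH2:9][S@@:6](=O)[O:2]2)c1>>O=[N+]([O-])c1cccc(/[CH:4]=[CH:8]\[CH:5]=[CH2:9])c1.O=[S:6]=[O:2]`

`N#Cc1ccc([C@@H:4]2[CH:8]=[CH:5][CH2:9][S@:6](=O)[O:2]2)cc1>>N#Cc1ccc(/[CH:4]=[CH:8]\[CH:5]=[CH2:9])cc1.O=[S:6]=[O:2]`

The two reactions drawn here belong to one class: read from left to right, each is a retro-hetero-Diels-Alder loss of sulfur dioxide from a sultine to a diene.

Same skeleton in the 3-nitrophenyl member and the 4-cyanophenyl member: a six-membered ring, running C4, C8, C5, C9, S6, O2 and back to C4. C4 is a ring carbon with one hydrogen and the aryl group, bonded to O2. C8 and C5 are the ring's alkene carbons. C9 is a methylene carbon bonded to sulfur. S6 holds another oxygen outside the ring, and O2 links S6 to C4. The bond changes are the same in both. C9-S6 breaks and C4-O2 breaks, which opens the ring and frees the sulfur atom with its two oxygens. Along the carbon chain, C5-C8 drops to a single bond, while C9-C5 and C8-C4 each rise to a double bond. O2-S6 rises to a double bond as well. The one difference between the members is the group on C4: 3-nitrophenyl in one, 4-cyanophenyl in the other. That aryl ring sits directly on C4, an atom of the breaking C4-O2 bond. The nitro group stands meta to the aryl carbon joined to C4, the cyano group para, both further off from the reacting atoms. Products: sulfur dioxide, built from S6, O2 and the outer oxygen, and a diene with the chain C4, C8, C5, C9, ending in a methylene at C9, with the aryl group still on C4 and the C8-C4 double bond drawn Z.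

The geometries come from B3LYP-D3(BJ)/def2-SVP for both levels; both members' barriers are counted from the reactant at its lowest located minimum; the barriers are told in electronic energy, in the gas phase; a gap is called only where it is larger than 1.0 kcal/mol. The members are compared by their exo transition states, and the endo ones are left out.

For the 3-nitrophenyl member the barrier at B3LYP/def2-SVP is 22.3 kcal/mol, for the 4-cyanophenyl member it is 23.4 kcal/mol, a gap of 1.1 kcal/mol with the 3-nitrophenyl member as the lower.

The 3-nitrophenyl member comes to a barrier of 20.3 kcal/mol at B3LYP-D3(BJ)/def2-SVP, the 4-cyanophenyl member to one of 21.3 kcal/mol; the gap, 1.0 kcal/mol, is too close to call.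

Set against B3LYP/def2-SVP, B3LYP-D3(BJ)/def2-SVP moves the 3-nitrophenyl member's barrier by -2.0 kcal/mol and the 4-cyanophenyl member's by -2.1 kcal/mol: the gap (the 4-cyanophenyl member's barrier less the 3-nitrophenyl member's) goes from +1.1 kcal/mol to +1.0 kcal/mol and so moves by 0.1 kcal/mol.

With 240 pairs of 221 reactions of this class counted, by size, the median move is 0.4 kcal/mol for a barrier and 0.2 kcal/mol for a gap, and eight gaps of ten move by 0.6 kcal/mol or less; 113 of the pairs have a gap that is called at B3LYP/def2-SVP: at B3LYP-D3(BJ)/def2-SVP the order is kept in 105 of these, turned round in none and too close to call in 8; this pair is one of those counted.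

As for a further pair of this class, the gap at B3LYP-D3(BJ)/def2-SVP is usually found within 0.6 kcal/mol of the gap at B3LYP/def2-SVP; against a gap's 0.2 kcal/mol, a barrier's own median move is 0.4 kcal/mol: twice as much or more; what is counted is how the change of level carries through a pair, not the error of either level.

With 0.1 kcal/mol, the move of this pair's gap lies within the 0.6 kcal/mol that eight of ten keep; the pair's order, called at B3LYP/def2-SVP, comes too close to call at B3LYP-D3(BJ)/def2-SVP.

How often such an estimate holds was counted on some computed cases of the class; for further cases it may hold less often.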